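The five-membered ring of `CC(=O)Oc1ccccc1[C:6]1=[CH:4][C:9](=[O:3])[C:8](=[O:2])[O:5]1` has the ring oxygen O5 between C6 and C8. C8 carries the carbonyl oxygen O2, its neighbour C9 carries the carbonyl oxygen O3, C4 carries one hydrogen, and C6 carries an aryl ring with an acetoxy group in the ortho position. The reaction as drawn is `CC(=O)Oc1ccccc1[C:6]1=[CH:4][C:9](=[O:3])[C:8](=[O:2])[O:5]1>>CC(=O)Oc1ccccc1[C:6]([CH:4]=[C:9]=[O:3])=[O:5].[C-:8]#[O+:2]`. The step drawn here, read from left to right, is a loss of carbon monoxide from a furan-2,3-dione to an alpha-oxoketene. Two bonds break, O5-C8 and C8-C9, and C8 departs with O2. In the same step O5-C6 rises to a double bond, C4-C6 drops to a single bond and C9-C4 rises to a double bond.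

From the structures one would expect a loss of carbon monoxide that is thermally accessible but not facile. The forecaster expected the aryl group on C6 to stabilise the saddle point and the product through conjugation. The forecaster reasoned that only pi bonding was gained for the sigma bonds lost, so that the step should be uphill in electronic energy. The triple bond of the departing molecule and the conjugation of the product should offset part of that cost.

For the energies that follow, energies are given in electronic energy at ωB97M-V/def2-TZVP//B3LYP-D3(BJ)/def2-SVP in the gas phase, unless something else is named, and a barrier is counted from the reactant at its lowest located minimum. The calculation gives a barrier in electronic energy above the reactant at its lowest located minimum at ωB97M-V/def2-TZVP//B3LYP-D3(BJ)/def2-SVP in the gas phase that comes to 27.2 kcal/mol. The blind forecast of 31.0 kcal/mol for the barrier in electronic energy above the reactant at its lowest located minimum at ωB97M-V/def2-TZVP//B3LYP-D3(BJ)/def2-SVP in the gas phase came out 3.8 kcal/mol too high.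

The saddle point can be described by other kinds of energy. Zero-point energy brings a barrier in electronic energy with zero-point energy above the reactant at its lowest located minimum at ωB97M-V/def2-TZVP//B3LYP-D3(BJ)/def2-SVP in the gas phase that comes to 24.4 kcal/mol. The enthalpy of activation is the difference in enthalpy between the saddle point and the reactant, with vibrational and thermal energy included. Its value appears as a barrier in enthalpy above the reactant at its lowest located minimum at ωB97M-V/def2-TZVP//B3LYP-D3(BJ)/def2-SVP in the gas phase that comes to 25.0 kcal/mol. The entropy term then leads to a barrier in free energy (harmonic, 1 atm) above the reactant at its lowest located minimum at ωB97M-V/def2-TZVP//B3LYP-D3(BJ)/def2-SVP in the gas phase that comes to 24.1 kcal/mol. A separate treatment of the low modes gives a barrier in free energy (low modes after Grimme, 1 atm) above the reactant at its lowest located minimum at ωB97M-V/def2-TZVP//B3LYP-D3(BJ)/def2-SVP in the gas phase that comes to 23.9 kcal/mol. A molar standard state gives a barrier in free energy (harmonic, 1 M) above the reactant at its lowest located minimum at ωB97M-V/def2-TZVP//B3LYP-D3(BJ)/def2-SVP in the gas phase that comes to 24.1 kcal/mol. Combined with the low-mode treatment, it gives a barrier in free energy (low modes after Grimme, 1 M) above the reactant at its lowest located minimum at ωB97M-V/def2-TZVP//B3LYP-D3(BJ)/def2-SVP in the gas phase that comes to 23.9 kcal/mol.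

Other levels can be applied to the optimised structures. The barrier in electronic energy above the reactant at its lowest located minimum in the gas phase, always with the saddle point and the minima on both sides as optimised at B3LYP-D3(BJ)/def2-SVP, comes to 28.6 kcal/mol at B3LYP-D3(BJ)/def2-SVP, 28.7 kcal/mol at B3LYP/6-31G(d), 30.4 kcal/mol at M06-2X/6-31G(d), 33.2 kcal/mol at ωB97X-D/def2-SVP and 27.2 kcal/mol at ωB97M-V/def2-TZVP. Measured against the level of the geometries, in electronic energy in the gas phase, the change from B3LYP-D3(BJ)/def2-SVP to B3LYP/6-31G(d)//B3LYP-D3(BJ)/def2-SVP moves the barrier, counted from the reactant at its lowest located minimum, by 0.1 kcal/mol, which counts as about the same. Next, in electronic energy in the gas phase, the change from B3LYP-D3(BJ)/def2-SVP to M06-2X/6-31G(d)//B3LYP-D3(BJ)/def2-SVP raises the barrier, counted from the reactant at its lowest located minimum, by 1.8 kcal/mol. The remaining comparison runs as follows in the calculation: in electronic energy in the gas phase, the change from B3LYP-D3(BJ)/def2-SVP to ωB97X-D/def2-SVP//B3LYP-D3(BJ)/def2-SVP raises the barrier, counted from the reactant at its lowest located minimum, by 4.6 kcal/mol.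

Solvent enters last. For the first model, going from the gas phase to a conductor-like polarizable continuum model of toluene at B3LYP-D3(BJ)/def2-SVP, in electronic energy, raises the barrier, counted from the reactant at its lowest located minimum, by 1.9 kcal/mol. For the second, going from the gas phase to the SMD (solvation model based on density) continuum model of toluene at B3LYP-D3(BJ)/def2-SVP, in electronic energy, raises the barrier, counted from the reactant at its lowest located minimum, by 2.8 kcal/mol. A further medium completes the series, and going from the gas phase to a conductor-like polarizable continuum model of acetonitrile at B3LYP-D3(BJ)/def2-SVP, in electronic energy, raises the barrier, counted from the reactant at its lowest located minimum, by 3.4 kcal/mol. Its second model adds a final entry: going from the gas phase to the SMD (solvation model based on density) continuum model of acetonitrile at B3LYP-D3(BJ)/def2-SVP, in electronic energy, raises the barrier, counted from the reactant at its lowest located minimum, by 4.3 kcal/mol.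

The step has an 11.1 kcal/mol reaction energy in electronic energy between the minima at the two ends of the path at ωB97M-V/def2-TZVP//B3LYP-D3(BJ)/def2-SVP in the gas phase. The geometry level gives a 17.7 kcal/mol reaction energy in electronic energy between the minima at the two ends of the path at B3LYP-D3(BJ)/def2-SVP in the gas phase. The products show a 13.5 kcal/mol reaction energy in electronic energy between the separate, relaxed molecules of the two sides at ωB97M-V/def2-TZVP//B3LYP-D3(BJ)/def2-SVP in the gas phase. The blind forecast of 8.0 kcal/mol for the reaction energy in electronic energy between the separate, relaxed molecules of the two sides at ωB97M-V/def2-TZVP//B3LYP-D3(BJ)/def2-SVP in the gas phase came out 5.5 kcal/mol too low.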